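`CC(=O)[C:7]#[N+:3][S-:8].C[C:2](C)=[N:6]C1CC1`

Two bonds have to be made on this board, C7-C2 and S8-N6, in the reaction `CC(=O)[C:7]#[N+:3][S-:8].C[C:2](C)=[N:6]C1CC1>>CC(=O)[C:7]1=[N:3][S:8][N:6](C2CC2)[C:2]1(C)C`. C2-N6 drops to a single bond in the same step, and C7-N3, drawn as a triple bond on the left, stands as a double bond in the ring on the right. As drawn, from left to right, this step is a 1,3-dipolar cycloaddition of a nitrile sulfide to an imine. This way round is one of two ways in which these two partners could add; calculation alone does not settle which way such partners take in an experiment.

Let us read the partners slowly. In `CC(=O)[C:7]#[N+:3][S-:8]` the chain runs from the acetyl group through C7 to N3 and on to S8, with a formal positive charge on N3 and a formal negative charge on S8. In `C[C:2](C)=[N:6]C1CC1` C2 carries two methyl groups and is double-bonded to N6, and N6 carries the cyclopropyl group. So C7 and S8 are the two ends of a three-atom chain, C2 and N6 are the two atoms of a double bond, and the new bonds join C7 to C2 and S8 to N6. The product `CC(=O)[C:7]1=[N:3][S:8][N:6](C2CC2)[C:2]1(C)C` holds a five-membered ring. In that ring S8 stands between N3 and N6, C2 stands between C7 and N6, and the acetyl group stays on C7.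

We now walk from the reactant end toward the product end, and we need to fix how to read what we meet. Unless the sentence names something else, read every energy as electronic energy at B3LYP-D3(BJ)/def2-SVP in the gas phase and every barrier as measured from the complex of the two partners. The charges are IAO charges and the bond orders are of Wiberg's kind, in the IAO basis.

The atoms to watch are the pairs C7 with C2 and S8 with N6. Where do these pairs stand at the opening of the stretch in which the bonds change? Reading both off the path, once 3% of the stretch of the path in which the bonds change lies behind, the electronic energy at B3LYP-D3(BJ)/def2-SVP in the gas phase has come to 14.1 kcal/mol above the complex of the two partners; C7-C2 measures 2.54 Å (bond order 0.06), S8-N6 measures 2.85 Å (0.05).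

Where does the transition state lie? 34% of the stretch of the path in which the bonds change lies before the transition state. Judged by how far the bond changes have come at the transition state, 32% on average (under 40% early, over 60% late), the transition state is early; the per cent of the stretch says where it lies on the way, which is another measure. And how high is that saddle point? The calculation gives a 20.6 kcal/mol barrier above the complex of the two partners, in electronic energy at B3LYP-D3(BJ)/def2-SVP in the gas phase, set beside a 23.8 kcal/mol barrier above the complex of the two partners, in electronic energy at ωB97M-V/def2-TZVP//B3LYP-D3(BJ)/def2-SVP in the gas phase. The path runs in one stage.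

How do C7-C2 and S8-N6 look on the product side of the saddle point? At our next stop on the board, once 50% of the stretch of the path in which the bonds change lies behind, the electronic energy at B3LYP-D3(BJ)/def2-SVP in the gas phase has come to 16.1 kcal/mol above the complex of the two partners; C7-C2 measures 1.86 Å (bond order 0.65), S8-N6 measures 2.52 Å (0.47).

From the point at 50% of that stretch the energy has 37.2 kcal/mol yet to fall to the minimum at the product end of the path. The step as a whole has a reaction energy that comes to -21.1 kcal/mol between the minima at the two ends of the path, in electronic energy at B3LYP-D3(BJ)/def2-SVP in the gas phase. On the same geometries the more reliable ωB97M-V/def2-TZVP gives this step a reaction energy of -34.5 kcal/mol.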